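Begin with what the forecaster could see: the structures, the bonds that change and the question of barrier and geometry. What it could see of the calculation's numbers was nothing at all. Here is the step as drawn: `Cl[C:8]1=[CH:9][CH:1]=[CH:3]CC1.N#C[C:5]#[CH:2]>>N#C[C:5]1=[CH:2][C@:8]2(Cl)CC[C@H:3]1[CH:1]=[CH:9]2`. As drawn, from left to right, this step is a Diels-Alder reaction with an alkyne as the dienophile. Partner A is `Cl[C:8]1=[CH:9][CH:1]=[CH:3]CC1`, which bears C1, C3, C8 and C9, and partner B is `[CH:2]#[C:5]C#N`, which bears C2 and C5.

Now read the drawing with me. Partner A is a six-membered ring: C8 carries the chlorine and is double-bonded to C9, C1 is double-bonded to C3, C9 and C1 are joined by a single bond, and two methylene groups close the ring from C3 to C8. Partner B is a short chain: C2 is a terminal carbon carrying hydrogen, it is triple-bonded to C5, and C5 carries the cyano group. Which bonds have to change? Two bonds form, C8-C2 and C3-C5, so a bicyclic skeleton appears. C9-C1 rises to a double bond, while C8-C9 and C1-C3 each drop to a single bond. In the product, C2-C5 is drawn as a double bond.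

What did the forecaster make of this? It reasoned that the ring would lock the diene unit in place, so no conformational penalty would be paid. It thought that the cyano group would pull density out of the triple bond. It argued that joining two separate molecules would cost a large amount of entropy, and it expected the free-energy barrier to sit well above the electronic one. The forecaster reasoned that the bare terminal carbon C2 would take most of the electron flow. It expected C8-C2 to be the shorter forming bond and C3-C5 the longer one, and it guessed a length for each. The forecaster judged that the transition state would be central, because both bonds would still be long and the electron shift only partway done.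

Now to the calculation, and to one convention: here the level is ωB97M-V/def2-TZVP//B3LYP-D3(BJ)/def2-SVP in the gas phase, energies are told in free energy (harmonic, 1 atm) and a barrier is measured from the separated molecules, save where something else is named. Begin with the orbitals of the two partners. The gap from the HOMO of partner B to the LUMO of partner A at B3LYP-D3(BJ)/def2-SVP, 7.6 eV, is larger than the gap from the HOMO of partner A to the LUMO of partner B at B3LYP-D3(BJ)/def2-SVP, 4.2 eV. How high is the climb? The calculation starts from a barrier of 12.8 kcal/mol above the separated molecules, in electronic energy at B3LYP-D3(BJ)/def2-SVP in the gas phase. What goes into that height? The 18.0 kcal/mol of electronic energy to distort partner A, the 11.0 kcal/mol of electronic energy to distort partner B and the electronic interaction energy of -16.2 kcal/mol between them add up to the barrier of 12.8 kcal/mol in electronic energy above the separated molecules at B3LYP-D3(BJ)/def2-SVP in the gas phase. Compare the two partners: the electronic distortion energy of partner A at B3LYP-D3(BJ)/def2-SVP in the gas phase, 18.0 kcal/mol, is larger than that of partner B, 11.0 kcal/mol. Turning to free energy, the height of interest is a barrier of 31.2 kcal/mol above the separated molecules, in free energy (harmonic, 1 atm) at ωB97M-V/def2-TZVP//B3LYP-D3(BJ)/def2-SVP in the gas phase. The blind forecast of 30.0 kcal/mol for the barrier in free energy (harmonic, 1 atm) above the separated molecules at ωB97M-V/def2-TZVP//B3LYP-D3(BJ)/def2-SVP in the gas phase lies 1.2 kcal/mol under the calculated value and counts as a hit. And the far end of the path? The step closes with a reaction energy that comes to -37.6 kcal/mol between the separate, relaxed molecules of the two sides, in free energy (harmonic, 1 atm) at ωB97M-V/def2-TZVP//B3LYP-D3(BJ)/def2-SVP in the gas phase. Is there anything on the way between the two ends? The path runs in one stage.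

Now the geometry at the top of the climb. Take the bond to C2: the optimised structure has C8-C2 measuring 2.14 Å at the transition state. The forecast of 2.18 Å for C8-C2 is 0.04 Å longer than the calculated value and counts as a hit. Turn to the bond at the cyano-bearing carbon, where you find C3-C5 measuring 2.42 Å. The forecast of 2.38 Å for C3-C5 is 0.04 Å shorter than the calculated value and counts as a hit. For scale, the path ends with C8-C2 measuring 1.51 Å at the product end of the path and C3-C5 measuring 1.53 Å.

Lengths give you one view, and bond orders give you another. Bond orders are Wiberg bond orders in the IAO basis and charges are IAO charges, at B3LYP-D3(BJ)/def2-SVP. At the saddle point you see a bond order of 0.36 for C8-C2 at the transition state and a bond order of 0.22 for C3-C5. Inside partner A the structure has a bond order of 1.33 for C9-C1, a bond order of 1.44 for C8-C9 and a bond order of 1.55 for C1-C3. On partner B there is a bond order of 2.36 for C2-C5. How far along is that, as a share of the whole change? C8-C2 stands at 35% of its change in bond order, and C3-C5 stands at 23% of its change in bond order. On average the two forming bonds stand at 29% of their change in bond order. What kind of transition state is this, then? The blind forecast that the transition state would be central does not hold: this is an early transition state.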